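Look at the board, class, and start with `CC(C)(C)[C:1]#[N+:5][CH2-:3]`. C1 carries a tert-butyl group and stands triply bonded to N5, and N5 is joined to C3, a bare methylene end with the formal negative charge. Now `c1csc([C:6]#[CH:7])c1`: C6 carries a thienyl ring, C7 carries one hydrogen, and a triple bond joins them. You can call C1 and C6 the substituted carbons, and C3 and C7 the unsubstituted ones.

What can these two molecules do to each other? Both ends of the three-atom unit C1, N5, C3 can take a new bond, and so can both carbons of the alkyne. You get a fork with two branches. The branch `CC(C)(C)[C:1]#[N+:5][CH2-:3].c1csc([C:6]#[CH:7])c1>>CC(C)(C)[C:1]1=[N:5][CH2:3][CH:7]=[C:6]1c1cccs1` forms C1-C6 and C3-C7, and it goes by the name substituted carbon at substituted carbon. The branch `CC(C)(C)[C:1]#[N+:5][CH2-:3].c1csc([C:6]#[CH:7])c1>>CC(C)(C)[C:1]1=[N:5][CH2:3][C:6](c2cccs2)=[CH:7]1` forms C1-C7 and C3-C6, and its name is substituted carbon at unsubstituted carbon. Each product holds a five-membered ring, and in each drawing the former triple bond of the alkyne stands as a ring double bond, as does the former C1-N5 triple bond. Where do the tert-butyl and thienyl groups end up? On adjacent ring carbons along the branch that forms C1-C6, and with C7 between them along the other.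

Which branch would you bet on from the drawings alone? The forecaster reasoned that C3 would be the nucleophilic end of the dipole, probably mistakenly, since in a simple nitrile ylide that end is usually the nitrile carbon, here C1. It argued that the thienyl ring should steer the largest empty-orbital coefficient of the alkyne onto C7, and that C7 would also be the open end. The forecaster expected that C3 would pair with C7 and C1 with C6 on those orbital grounds. It thought that tert-butyl beside thienyl would bring a penalty, and it reasoned that this penalty would only narrow the margin. The forecaster expected that the substituted carbon at substituted carbon path would have the lower barrier, and it guessed a size for the gap.

Unless something else is named, barriers are counted from the separated molecules and given in electronic energy, in the gas phase, at ωB97M-V/def2-TZVP//B3LYP-D3(BJ)/def2-SVP. On the order of the two barriers, the blind forecast that the substituted carbon at substituted carbon path would have the lower barrier holds: the barrier in electronic energy above the separated molecules at ωB97M-V/def2-TZVP//B3LYP-D3(BJ)/def2-SVP in the gas phase on the substituted carbon at unsubstituted carbon path, 7.9 kcal/mol, is higher than that on the substituted carbon at substituted carbon path, 5.9 kcal/mol. The blind forecast of 2.5 kcal/mol for the gap by which the substituted carbon at substituted carbon path would lie below the other, both barriers taken in electronic energy above the separated molecules at ωB97M-V/def2-TZVP//B3LYP-D3(BJ)/def2-SVP in the gas phase, came out 0.5 kcal/mol too large, which counts as a hit.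

Written as a direct comparison, the barrier in electronic energy above the separated molecules at ωB97M-V/def2-TZVP//B3LYP-D3(BJ)/def2-SVP in the gas phase of the substituted carbon at substituted carbon path lies 2.0 kcal/mol below that of the substituted carbon at unsubstituted carbon path. The substituted carbon at substituted carbon path is favoured over the substituted carbon at unsubstituted carbon path, of the paths computed.

Now to the saddle points themselves, and to your yardstick: the bond orders are of Wiberg's kind, in the IAO basis, at B3LYP-D3(BJ)/def2-SVP. The transition state is early in both paths. Take the path named substituted carbon at substituted carbon: C1-C6 stands at 15% of its change in bond order at the transition state of the substituted carbon at substituted carbon path, and C3-C7 stands at 23% of its change in bond order. Turn to its rival: C1-C7 stands at 21% of its change in bond order at the transition state of the substituted carbon at unsubstituted carbon path, and C3-C6 stands at 15% of its change in bond order. Set the two saddle points side by side: the mean share of their change in bond order that the two forming bonds have made at the transition state of the substituted carbon at unsubstituted carbon path, 18%, and that at the transition state of the substituted carbon at substituted carbon path, 19%, are about the same.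

How evenly do the paired bonds form on each path? The synchronicity at the transition state of the substituted carbon at unsubstituted carbon path, 0.85, is larger than that at the transition state of the substituted carbon at substituted carbon path, 0.78.

And what about the two products? The reaction energy in electronic energy between the separate, relaxed molecules of the two sides at ωB97M-V/def2-TZVP//B3LYP-D3(BJ)/def2-SVP in the gas phase on the substituted carbon at unsubstituted carbon path, -98.7 kcal/mol, is lower than that on the substituted carbon at substituted carbon path, -93.9 kcal/mol.

Finally, what do you see at the level of the geometries? The barrier in electronic energy above the separated molecules at B3LYP-D3(BJ)/def2-SVP in the gas phase on the substituted carbon at unsubstituted carbon path, 4.2 kcal/mol, is higher than that on the substituted carbon at substituted carbon path, 2.5 kcal/mol.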